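The drawn reactant, `C[C:2]1(C)[CH2:1][N:9](c2ccc([N+](=O)[O-])cc2)[C:6]1=O`, is a four-membered ring of C1, C2, C6 and N9. C2 carries two methyl groups and no hydrogen, and C1, its neighbour in the ring, is a plain methylene carbon. C6 is a carbonyl carbon bonded to C2 and N9, and N9 bears a para-nitrophenyl group.

The step as drawn is `C[C:2]1(C)[CH2:1][N:9](c2ccc([N+](=O)[O-])cc2)[C:6]1=O>>C[C:2](C)=[CH2:1].O=[N+]([O-])c1ccc([N:9]=[C:6]=O)cc1`. The step drawn here, read from left to right, is a [2+2] cycloreversion of a beta-lactam to an alkene and an isocyanate.

Setting the two sides against each other, C2-C6 and C1-N9 are the two bonds that break. C2-C1 rises to a double bond in the alkene `[CH2:1]=[C:2](C)C`, and both methyl groups stay on C2. N9-C6 rises to a double bond in the isocyanate `O=[C:6]=[N:9]c1ccc([N+](=O)[O-])cc1`, where the nitrophenyl group stays on N9 and the oxygen stays on C6.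

The saddle point and the minima on both sides were optimised at B3LYP-D3(BJ)/def2-SVP, and every other level discussed here is a single point on those geometries. Two things can be asked of this one saddle point: how high does the barrier stand, and how far does that number differ from level to level? One convention comes before any number: unless the sentence names something else, read every energy as electronic energy at B3LYP-D3(BJ)/def2-SVP in the gas phase and every barrier as measured from the reactant at its lowest located minimum.

Two of the other levels share one functional and differ in basis set, and they come next. Set against B3LYP-D3(BJ)/def2-SVP, M06-2X/6-311+G(d,p)//B3LYP-D3(BJ)/def2-SVP raises the barrier, counted from the reactant at its lowest located minimum, by 2.5 kcal/mol; both barriers are in electronic energy in the gas phase. With the second basis set, set against B3LYP-D3(BJ)/def2-SVP, M06-2X/def2-TZVP//B3LYP-D3(BJ)/def2-SVP raises the barrier, counted from the reactant at its lowest located minimum, by 2.7 kcal/mol; both barriers are in electronic energy in the gas phase. The last level pairs another functional with the basis set of the geometry's own level. Set against B3LYP-D3(BJ)/def2-SVP, PBE0-D3(BJ)/def2-SVP//B3LYP-D3(BJ)/def2-SVP raises the barrier, counted from the reactant at its lowest located minimum, by 6.5 kcal/mol; both barriers are in electronic energy in the gas phase.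

Taken in the same order, with the geometry's own level in front, what are the barriers themselves? With the saddle point and the minima on both sides kept as optimised at B3LYP-D3(BJ)/def2-SVP, the barrier in electronic energy above the reactant at its lowest located minimum in the gas phase comes to 56.8 kcal/mol at B3LYP-D3(BJ)/def2-SVP, 59.3 kcal/mol at M06-2X/6-311+G(d,p), 59.5 kcal/mol at M06-2X/def2-TZVP and 63.3 kcal/mol at PBE0-D3(BJ)/def2-SVP.

The minima on the two sides also give an energy for the whole step. What does it come to? The calculation arrives at a 20.7 kcal/mol reaction energy at B3LYP-D3(BJ)/def2-SVP in the gas phase, in electronic energy, between the separate, relaxed molecules of the two sides. The first of the two levels with a shared functional gives a 20.7 kcal/mol reaction energy at M06-2X/6-311+G(d,p)//B3LYP-D3(BJ)/def2-SVP in the gas phase, in electronic energy, between the separate, relaxed molecules of the two sides. The second of them gives an 18.3 kcal/mol reaction energy at M06-2X/def2-TZVP//B3LYP-D3(BJ)/def2-SVP in the gas phase, in electronic energy, between the separate, relaxed molecules of the two sides. The last level gives a 29.3 kcal/mol reaction energy at PBE0-D3(BJ)/def2-SVP//B3LYP-D3(BJ)/def2-SVP in the gas phase, in electronic energy, between the separate, relaxed molecules of the two sides.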